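`C[C:5](=O)[C:1](O)(O)[CH:3](O)O`

The ring of atoms in which the bonds change at the saddle point has four atoms, C1, C3, H3 and C5, and they belong to this reaction: `C[C:5](=O)[C:1](O)(O)[CH:3](O)O>>O[C:3](O)=[C:1](O)O.C[CH:5]=O`. The class of this step gathers steps that start from one molecule, drawn from two public data sets and recomputed at one level, in each of which, as here, a carbon-hydrogen bond forms, a carbon-carbon bond breaks, a carbon-hydrogen bond breaks and a carbon-carbon single bond becomes a double bond. Of a structure only the changing bonds, and which of them have an atom in common, decide on membership; 10 non-hydrogen atoms is the largest member's size. The reactant, `C[C:5](=O)[C:1](O)(O)[CH:3](O)O`, is one open chain of four carbons, a methyl ketone whose carbonyl carbon is C5. C5 bears the methyl group and the carbonyl oxygen, and its remaining bond goes to C1. C1 carries two hydroxyl groups and is bonded to C3 as well, which gives it four single bonds and no hydrogen. C3, the end of the chain, carries two hydroxyl groups and H3, the one hydrogen among the reacting atoms. In this step the one molecule splits into two. C1-C5 breaks, which cuts the chain between the ketone carbon and its neighbour. C3-H3 breaks as well, and C5-H3 forms. C1-C3 rises to a double bond. The two carbons of that new double bond in `O[C:3](O)=[C:1](O)O` each bear two hydroxyl groups, and the product is ethene with all four positions taken by hydroxyl groups. The other product, acetaldehyde, `C[CH:5]=O`, has C5 as its carbonyl carbon, now bearing H3 in place of C1. The two barriers told here count from the minimum at the reactant end of the path; in this class one molecule passes through the saddle point; all at B3LYP-D3(BJ)/def2-SVP, geometries and harmonic frequencies too, as an ideal gas at 298.15 K and 1 atm. To the electronic barrier are added the changes in zero-point energy and thermal enthalpy and the entropy term, which is minus the temperature times the change in entropy. In electronic energy the barrier is 58.0 kcal/mol, in free energy 55.3 kcal/mol: this step's correction comes to -2.7 kcal/mol. -3.1 kcal/mol is the median correction over 270 of the class's steps, and -6.1 kcal/mol to -2.0 kcal/mol holds four in five of them; the step told here lies inside that range. An estimate for a further step of the class: its electronic barrier with 3.1 kcal/mol taken off, give or take 3.0 kcal/mol; at least four counted steps in five bear that out. Checked on this step itself: 54.9 kcal/mol from the rule, 55.3 kcal/mol from the calculation, a distance of 0.4 kcal/mol, inside the margin.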